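Which bonds change when the acetyl group of this enol ester passes from one oxygen to the other, and how high is the barrier of that step?

Start with the drawing and with what sits on the reacting atoms: `CC[C:5](=[O:1])/[C:2](C(=O)OC)=[C:7](/C)[O:9][C:4](C)=O>>CC/[C:5]([O:1][C:4](C)=O)=[C:2](\C(=O)OC)[C:7](C)=[O:9]`. As drawn, from left to right, this step is a 1,5-shift of an acyl group between the two oxygens of an enol ester of a 1,3-dicarbonyl compound.

In the reactant, C2 stands between two other carbons, C5 and C7, and it also carries a methyl ester group. C5 is a ketone carbon: it bears an ethyl group and a double bond to O1. C7 is an enol carbon: it bears a methyl group, a double bond to C2 and a single bond to O9. O9 in turn carries C4, the carbonyl carbon of the acetyl group, and C4 bears a methyl group and its own carbonyl oxygen.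

Now read across the arrow. One bond forms and one breaks: O1-C4 forms, and O9-C4 breaks. The acetyl group thus leaves O9 and sits on O1. The chain of atoms between those two oxygens changes as well. C5-C2 rises to a double bond, and C7-O9 rises to a double bond. O1-C5 drops to a single bond, and C2-C7 drops to a single bond.

The product is `CC/[C:5]([O:1][C:4](C)=O)=[C:2](/[C:7](C)=[O:9])C(=O)OC`. C5 is now the enol carbon, bearing the ethyl group and the acetylated O1, while C7 is now a ketone carbon, bearing the methyl group and a double bond to O9. C2 keeps its methyl ester group.

Counted from the reactant at its lowest located minimum: electronic energies, gas phase, geometries from B3LYP-D3(BJ)/def2-SVP throughout. At M06-2X/def2-TZVP this step's barrier is 14.6 kcal/mol, at ωB97M-V/def2-TZVP 12.7 kcal/mol: a move by -1.9 kcal/mol. Over 160 steps of the class, computed alike, that change has a median of -2.1 kcal/mol; its middle eight tenths run from -2.6 kcal/mol to -1.7 kcal/mol: this step lies inside that span. Add the class's median to a barrier at M06-2X/def2-TZVP: in eight of ten or more of these steps the sum lay within 0.5 kcal/mol of the barrier at ωB97M-V/def2-TZVP; on a next step of the class allow for as much. Tried on this step: 12.5 kcal/mol expected, 12.7 kcal/mol found at ωB97M-V/def2-TZVP: off by 0.2 kcal/mol, inside the allowance.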